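`[H]/N=[CH:7]\[CH2:9][C:5](N)=[O:3]`

Notes to self on the four-atom ring O3, C5, C9, C7: at the saddle point these reacting atoms form a ring of four, and every bond that changes lies in it.

Start from the reactant `[H]/N=[CH:7]\[CH2:9][C:5](N)=[O:3]`. C9 is a methylene carbon between the imine carbon C7 and the amide carbon C5. O3 is the carbonyl oxygen on C5. The product is `[H]/N=[CH:7]\[O:3][C:5](N)=[CH2:9]`. Reading one structure against the other: C7-O3 forms and C9-C7 breaks. C9-C5 rises to a double bond, and C5-O3 drops to a single bond. In effect the imine carbon C7 leaves the methylene carbon and ends up on the oxygen, while C9 becomes a terminal methylene end. The amino group on C5 and the imine nitrogen on C7 keep their places in the drawing.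

One bond forms and one breaks, all in the same step. How high is the barrier for such a shift, and how does the number depend on the level that is asked?

Convention before any energy: the level is B3LYP-D3(BJ)/def2-SVP in the gas phase and the energies are given in electronic energy, unless something else is named; a barrier is counted from the minimum at the reactant end of the path. The saddle point and the minima on both sides were optimised at that level; the other levels are single points on those structures.

At the geometry's own level the calculation finds a 62.9 kcal/mol barrier in electronic energy above the minimum at the reactant end of the path at B3LYP-D3(BJ)/def2-SVP in the gas phase. The product side comes out with a reaction energy of 22.1 kcal/mol in electronic energy between the minima at the two ends of the path at B3LYP-D3(BJ)/def2-SVP in the gas phase.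

Next, the same functional name minus the dispersion term, same basis set. Here the computed values are a 63.1 kcal/mol barrier in electronic energy above the minimum at the reactant end of the path at B3LYP/def2-SVP//B3LYP-D3(BJ)/def2-SVP in the gas phase and a reaction energy of 21.8 kcal/mol in electronic energy between the minima at the two ends of the path at B3LYP/def2-SVP//B3LYP-D3(BJ)/def2-SVP in the gas phase. As for the shift, going from B3LYP-D3(BJ)/def2-SVP to B3LYP/def2-SVP//B3LYP-D3(BJ)/def2-SVP, in electronic energy in the gas phase, moves the barrier, counted from the minimum at the reactant end of the path, by 0.2 kcal/mol, which counts as about the same.

Then the third level, which differs in both parts of its name. What does it make of the same step? It yields a 65.3 kcal/mol barrier in electronic energy above the minimum at the reactant end of the path at ωB97M-V/def2-TZVP//B3LYP-D3(BJ)/def2-SVP in the gas phase, along with a reaction energy of 22.8 kcal/mol in electronic energy between the minima at the two ends of the path at ωB97M-V/def2-TZVP//B3LYP-D3(BJ)/def2-SVP in the gas phase. Against the geometry's own level, going from B3LYP-D3(BJ)/def2-SVP to ωB97M-V/def2-TZVP//B3LYP-D3(BJ)/def2-SVP, in electronic energy in the gas phase, raises the barrier, counted from the minimum at the reactant end of the path, by 2.4 kcal/mol.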